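`COCO[C:6](=[O:4])[N:9](C)[Si:5](C)(C)C>>COCO/[C:6]([O:4][Si:5](C)(C)C)=[N:9]\C`

`C[N:9]([C:6](OCC#N)=[O:4])[Si:5](C)(C)C>>C/[N:9]=[C:6](\OCC#N)[O:4][Si:5](C)(C)C`

Each of the two reactions drawn here, read from left to right, is a 1,3-shift of a silyl group from nitrogen to oxygen.

One group separates the two starting materials: the methoxymethyl member carries a methoxymethyl group on the ester oxygen of its carbamate, and the cyanomethyl member carries a cyanomethyl group on that same oxygen. The rest of the two drawings is identical. Each molecule is a carbamate whose nitrogen, N9, bears a methyl group and a trimethylsilyl group, the latter attached through Si5. The carbonyl carbon C6 is bonded to N9, double-bonded to O4, and single-bonded to the unlabelled oxygen that holds the changed group. In both reactions, Si5-O4 forms and Si5-N9 breaks. N9-C6 rises to a double bond, and C6-O4 drops to a single bond. The methylene carbon of the changed group is bonded to the unlabelled oxygen and stands two bonds from C6. The group therefore sits further off from the reacting atoms, neither on nor next to an atom that gains or loses a bond. In each product, C6 is double-bonded to N9, which keeps its methyl group. O4 holds the trimethylsilyl group, and the unlabelled oxygen still holds the methoxymethyl or cyanomethyl group.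

Gaps of 1.0 kcal/mol or less are left uncalled; a barrier means, for both members, the height above the reactant at its lowest located minimum; the geometries come from B3LYP-D3(BJ)/def2-SVP for both levels; the barriers are given in electronic energy, in the gas phase.

At B3LYP-D3(BJ)/def2-SVP the calculation gives 23.7 kcal/mol for the methoxymethyl member and 26.2 kcal/mol for the cyanomethyl member: the methoxymethyl member has the lower barrier, by 2.5 kcal/mol.

The barriers at ωB97M-V/def2-TZVP are 21.6 kcal/mol for the methoxymethyl member and 23.4 kcal/mol for the cyanomethyl member; between the two lies a gap of 1.8 kcal/mol, the methoxymethyl member being the lower.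

The change from B3LYP-D3(BJ)/def2-SVP to ωB97M-V/def2-TZVP moves the methoxymethyl member's barrier by -2.1 kcal/mol and the cyanomethyl member's by -2.8 kcal/mol; the cyanomethyl member's barrier less the methoxymethyl member's makes a gap of +2.5 kcal/mol before the change and of +1.8 kcal/mol after, a move of 0.7 kcal/mol.

Across 244 counted pairs of 171 reactions in this class, barriers move by 2.1 kcal/mol in the median, gaps by 0.4 kcal/mol, each taken without its sign; in eight of ten pairs the gap moves by 0.8 kcal/mol at most; 162 of the pairs have a gap that is called at B3LYP-D3(BJ)/def2-SVP: at ωB97M-V/def2-TZVP the order is kept in 134 of these, turned round in none and too close to call in 28; this pair is one of those counted.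

For a further pair of this class, the gap at B3LYP-D3(BJ)/def2-SVP stands for the gap at ωB97M-V/def2-TZVP, give or take 0.8 kcal/mol in eight cases of ten; against a gap's 0.4 kcal/mol, a barrier's own median move is 2.1 kcal/mol: twice as much or more; these numbers leave aside how near either level comes to the truth.

This pair's gap moves by 0.7 kcal/mol, within the allowance of 0.8 kcal/mol; the pair's order holds: the methoxymethyl member has the lower barrier at B3LYP-D3(BJ)/def2-SVP and at ωB97M-V/def2-TZVP.

How often such an estimate holds was counted on some computed cases of the class; for further cases it may hold less often.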